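The question is what number "the barrier" of the step `OC[C:3](/[CH:1]=[CH:5]/CCCC[CH:7]=[CH2:9])=[CH2:2]>>OC[C:3]1=[CH:1][C@@H:5]2CCCC[C@H:7]2[CH2:9][CH2:2]1` really is, and how that number depends on the kind of energy quoted.

Two bonds form, C5-C7 and C2-C9. C5-C1, C3-C2 and C7-C9 each drop to a single bond, and C1-C3 rises to a double bond. The four-carbon unit C2, C3, C1, C5 meets the double bond C7-C9, and a chain of four methylene groups links C5 to C7. The hydroxymethyl group stays on C3 throughout. The product has two fused six-membered rings. The step drawn here, read from left to right, is an intramolecular Diels-Alder reaction. At the saddle point the ring fusion is trans.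

How high does the step climb from the reactant? How much does that height depend on the kind of energy in which it is quoted? And where does the step end?

An answer begins with its convention. The setting, unless another is named: electronic energy, ωB97M-V/def2-TZVP//B3LYP-D3(BJ)/def2-SVP, the gas phase, with a barrier measured from the reactant at its lowest located minimum. The calculation places the saddle point at a 29.8 kcal/mol barrier above the reactant at its lowest located minimum, in electronic energy at ωB97M-V/def2-TZVP//B3LYP-D3(BJ)/def2-SVP in the gas phase. Vibrations enter at the next rung of the ladder, where the climb comes out as a 30.7 kcal/mol barrier above the reactant at its lowest located minimum, in electronic energy with zero-point energy at ωB97M-V/def2-TZVP//B3LYP-D3(BJ)/def2-SVP in the gas phase. The ladder continues with a 29.3 kcal/mol barrier above the reactant at its lowest located minimum, in enthalpy at ωB97M-V/def2-TZVP//B3LYP-D3(BJ)/def2-SVP in the gas phase.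

The next rung is free energy. The free energy of activation is the free-energy difference between the saddle point and the reactant, the quantity that enters the rate constant in transition state theory. With every vibration treated as harmonic, the computed climb is a 34.2 kcal/mol barrier above the reactant at its lowest located minimum, in free energy (harmonic, 1 atm) at ωB97M-V/def2-TZVP//B3LYP-D3(BJ)/def2-SVP in the gas phase. The standard state is the next choice to vary, and the other one brings a 34.2 kcal/mol barrier above the reactant at its lowest located minimum, in free energy (harmonic, 1 M) at ωB97M-V/def2-TZVP//B3LYP-D3(BJ)/def2-SVP in the gas phase. The treatment of the low modes is the remaining choice, and it brings a 32.9 kcal/mol barrier above the reactant at its lowest located minimum, in free energy (low modes after Grimme, 1 atm) at ωB97M-V/def2-TZVP//B3LYP-D3(BJ)/def2-SVP in the gas phase. Its partner in the other standard state is a 32.9 kcal/mol barrier above the reactant at its lowest located minimum, in free energy (low modes after Grimme, 1 M) at ωB97M-V/def2-TZVP//B3LYP-D3(BJ)/def2-SVP in the gas phase.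

The ladder can also be walked in shifts. At B3LYP-D3(BJ)/def2-SVP in the gas phase, electronic energy with zero-point energy in place of electronic energy moves the barrier, counted from the reactant at its lowest located minimum, by 0.9 kcal/mol: the two values count as about the same. At B3LYP-D3(BJ)/def2-SVP in the gas phase, free energy (harmonic, 1 atm) in place of electronic energy raises the barrier, counted from the reactant at its lowest located minimum, by 4.4 kcal/mol. At B3LYP-D3(BJ)/def2-SVP in the gas phase, free energy (low modes after Grimme, 1 atm) in place of electronic energy raises the barrier, counted from the reactant at its lowest located minimum, by 3.1 kcal/mol.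

That leaves where the step leads, the product `OCC1=C[C@@H]2CCCC[C@H]2CC1`. The step has a reaction energy of -37.1 kcal/mol between the minima at the two ends of the path, in electronic energy at B3LYP-D3(BJ)/def2-SVP in the gas phase. The calculation finds a reaction energy of -38.7 kcal/mol between the minima at the two ends of the path, in electronic energy at ωB97M-V/def2-TZVP//B3LYP-D3(BJ)/def2-SVP in the gas phase.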